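`C[C:4]#[N+:1][O-:2].[CH2:7]=[O:3]>>C[C:4]1=[N:1][O:2][CH2:7][O:3]1`

`[CH:4]#[N+:1][O-:2].[CH2:7]=[O:3]>>[CH:4]1=[N:1][O:2][CH2:7][O:3]1`

Each of the two reactions drawn here, read from left to right, is a 1,3-dipolar cycloaddition of a nitrile oxide to a carbonyl group.

The methyl member and the hydrogen member share the same partner and the same labelled reacting atoms. That partner is formaldehyde, with a double bond between C7 and O3. The other molecule in each reaction is a nitrile oxide: a chain of C4, N1 and O2, with a triple bond between C4 and N1, a formal plus charge on N1 and a formal minus charge on O2. Two bonds form, C4-O3 and O2-C7. In the same step, O3-C7 drops to a single bond and C4-N1 drops to a double bond. No bond breaks as drawn. The one change is the group on C4: methyl in the methyl member, hydrogen in the hydrogen member. It sits directly on a reacting atom. Each product is a neutral five-membered ring, running C4, N1, O2, C7, O3 and back to C4, with C7 a methylene between the two oxygens.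

The level and the medium stay the same throughout: B3LYP-D3(BJ)/def2-SVP, in the gas phase; the geometries come from B3LYP-D3(BJ)/def2-SVP for both kinds of energy, the harmonic frequencies from the same level; a gap is called only where it is larger than 1.0 kcal/mol; a barrier means, for both members, the height above the separated molecules; the free energies are for 298.15 K, each molecule taken as an ideal gas at 1 atm; from two separated molecules a barrier in free energy also counts the free motion that is lost when the two move as one at the saddle point, which the electronic energy leaves out.

For the methyl member the barrier in electronic energy is 7.6 kcal/mol, for the hydrogen member it is 11.7 kcal/mol; the gap is 4.1 kcal/mol, and the lower barrier is the methyl member's.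

The methyl member comes to a barrier of 19.4 kcal/mol in free energy, the hydrogen member to one of 23.6 kcal/mol; the gap is 4.2 kcal/mol, and the lower barrier is the methyl member's.

From electronic energy to free energy the methyl member's barrier moves by +11.8 kcal/mol and the hydrogen member's by +11.9 kcal/mol; with its sign, as the hydrogen member's barrier less the methyl member's, the gap reads +4.1 kcal/mol and then +4.2 kcal/mol: a move of 0.1 kcal/mol.

With 38 pairs of 39 reactions of this class counted, 13.4 kcal/mol is the median size of a barrier's move and 0.6 kcal/mol that of a gap's; eight of ten gaps move by 1.4 kcal/mol or less; 33 of the pairs have a gap that is called in electronic energy: in free energy the order is kept in 28 of these, turned round in none and too close to call in 5; the count takes in this pair too.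

As for a further pair of this class, the estimate of the gap in free energy is the gap in electronic energy, to within 1.4 kcal/mol in eight cases of ten; against a gap's 0.6 kcal/mol, a barrier's own median move is 13.4 kcal/mol: twice as much or more; these numbers are on the change of the kind of energy alone, not on how true the harmonic treatment is.

Worked on this pair: a move of 0.1 kcal/mol, within the allowance of 1.4 kcal/mol; and the order stands: the lower barrier is the methyl member's in electronic energy and in free energy.

How often such an estimate holds was counted on some computed cases of the class; for further cases it may hold less often.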